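I start with what the forecaster had in hand. It could see the structures, the bonds that change, the level and the medium. The results of the calculation stayed hidden from it. I look at the same drawing: `C/[N:2]=[N+:7](\C)[N-:4]c1cccc(Cl)c1.C[C:5]#[CH:9]>>C[N:2]1[N:7](C)[N:4](c2cccc(Cl)c2)[C:5](C)=[CH:9]1`. The step drawn here, read from left to right, is a 1,3-dipolar cycloaddition of an azimine to an alkyne. Partner A is `C/[N:2]=[N+:7](\C)[N-:4]c1cccc(Cl)c1`, which bears N2, N4 and N7, and partner B is `[CH:9]#[C:5]C`, which bears C5 and C9.

I read the atoms one at a time. N2 carries a methyl group. N7 carries a methyl group and the formal positive charge. N4 carries the formal negative charge and the aryl ring with its chlorine. C5 carries the methyl group of the alkyne, and C9 is its terminal carbon. Two bonds must form: N2-C9 and N4-C5. The product then has a five-membered ring. N2-N7 starts as a double bond and drops to a single bond. The triple bond C9-C5 ends as a double bond. I commit to that reading and turn to the forecast.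

The forecaster reasoned that this nitrogen dipole would sit high in energy and be strongly nucleophilic. It expected the dipole's occupied orbital to work on the empty orbital of the alkyne. It judged that a methyl-bearing alkyne would be a modest acceptor, and that this would keep the barrier from being very low. It reasoned that closing two strong nitrogen-carbon sigma bonds should be strongly downhill, and that this should push the transition state early.

The forecaster expected the two new bonds to be unequal at the saddle point. It reasoned that the aryl group should spread the charge on N4 and flatten its lone pair. It thought the methyl group on C5 would slow that end too. It judged N2 to be more available. It expected the terminal carbon C9 to be more accessible and, probably mistakenly, to hold the larger coefficient of the empty orbital, which in the usual picture lies slightly more on C5. It therefore expected N2-C9 to be the shorter of the two and N4-C5 the longer. It expected both to stay long, and it pictured a reactant-like geometry.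

Now the calculation, and geometry comes first. The path has a single stage. Its saddle point has a single imaginary frequency of 407i cm-1. The optimised structure has N2-C9 at 2.00 Å at the transition state. The forecast of 2.15 Å for N2-C9 was 0.15 Å too long, which counts as a hit. For the other new bond the calculation has N4-C5 at 2.24 Å. The forecast of 2.35 Å for N4-C5 was 0.11 Å too long, which counts as a hit. At the far end I find N2-C9 at 1.40 Å at the product end of the path and N4-C5 at 1.45 Å.

I move on to the energy. The level is ωB97M-V/def2-TZVP//B3LYP-D3(BJ)/def2-SVP in the gas phase and the energies are given in enthalpy, unless something else is named; a barrier is counted from the separated molecules. I split the cost at the saddle point into its parts. The electronic distortion energy of partner A at B3LYP-D3(BJ)/def2-SVP in the gas phase, 10.1 kcal/mol, is smaller than that of partner B, 11.8 kcal/mol. Against that cost stands an electronic interaction energy of -10.4 kcal/mol between the two distorted partners at the transition state at B3LYP-D3(BJ)/def2-SVP in the gas phase. The 10.1 kcal/mol of electronic energy to distort partner A, the 11.8 kcal/mol of electronic energy to distort partner B and the electronic interaction energy of -10.4 kcal/mol between them add up to the barrier of 11.5 kcal/mol in electronic energy above the separated molecules at B3LYP-D3(BJ)/def2-SVP in the gas phase. The whole step comes with a reaction energy of -60.5 kcal/mol in enthalpy between the separate, relaxed molecules of the two sides at ωB97M-V/def2-TZVP//B3LYP-D3(BJ)/def2-SVP in the gas phase. The climb itself comes out as a barrier in enthalpy above the separated molecules at ωB97M-V/def2-TZVP//B3LYP-D3(BJ)/def2-SVP in the gas phase that comes to 16.8 kcal/mol. The blind forecast of 17.0 kcal/mol for the barrier in enthalpy above the separated molecules at ωB97M-V/def2-TZVP//B3LYP-D3(BJ)/def2-SVP in the gas phase was 0.2 kcal/mol too high, which counts as a hit.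

One question remains: how far have the bonds come? The charges are IAO charges and the bond orders are of Wiberg's kind, in the IAO basis, at B3LYP-D3(BJ)/def2-SVP. At the saddle point I read N2-C9 with a bond order of 0.41 at the transition state and N4-C5 with a bond order of 0.30. The old skeleton shows N2-N7 with a bond order of 1.29, N7-N4 with a bond order of 1.27 and C9-C5 with a bond order of 2.43. N2-C9 has made 37% of its change in bond order, and N4-C5 has made 30% of its change in bond order. On average the two forming bonds stand at 34% of their change in bond order. The structure also has a synchronicity of 0.91 at the transition state. That brings me to the look of the saddle point. The blind forecast that the transition state would be early holds: the transition state is early.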